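Across the reaction `C[C:3](CC#N)=[CH2:4].N#Cc1cccc([C:9](=[O:7])[O:1][OH:8])c1>>C[C@:3]1(CC#N)[CH2:4][O:8]1.N#Cc1cccc([C:9]([OH:7])=[O:1])c1` and its three relatives, which differ only in the group on C3, which quantity changes from member to member along with the barrier?

The bonds to be made are C4-O8, C3-O8 and H8-O7; the bonds to be broken are O8-H8 and O8-O1. That list is the same for all four members. The oxygen atom O8 leaves the peroxy group of the partner and bridges the two alkene carbons, C3 and C4, while its hydrogen H8 passes to O7 on the carbonyl group of the same partner. C4-C3 drops to a single bond. On the partner, C9-O7 drops to a single bond and O1-C9 rises to a double bond. The partner ends as the carboxylic acid `N#Cc1cccc(C(=O)O)c1`, and the alkene ends as a molecule such as `C[C@]1(CC#N)CO1`, which carries a three-membered ring of two carbons and one oxygen.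

The partner stays `N#Cc1cccc([C:9](=[O:7])[O:1][OH:8])c1` throughout. In every alkene C4 is a methylene end and C3 bears a methyl group. The third substituent of C3 is what varies, and it stands directly on one of the two carbons that take up O8. The members are the cyanomethyl member `[CH2:4]=[C:3](C)CC#N`, the chloro member `[CH2:4]=[C:3](C)Cl`, the trifluoromethyl member `[CH2:4]=[C:3](C)C(F)(F)F` and the fluoro member `[CH2:4]=[C:3](C)F`. They fall into two pairs as drawn. In the chloro and fluoro members a halogen atom is bonded to C3 itself. In the cyanomethyl and trifluoromethyl members a carbon atom is bonded to C3; in the cyanomethyl member that carbon is a methylene with the cyano group beyond it, and in the trifluoromethyl member that carbon bears three fluorine atoms. How high is each barrier, does the reaction energy go along with it, and how do the distances around O8 compare at the transition state?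

For the energies, read every energy as electronic energy at ωB97M-V/def2-TZVP on geometries from B3LYP-D3(BJ)/def2-SVP in the gas phase unless the sentence names something else, and every barrier as measured from the separated molecules. In the calculation, in rising order of the barrier in electronic energy above the separated molecules at ωB97M-V/def2-TZVP//B3LYP-D3(BJ)/def2-SVP in the gas phase: the cyanomethyl member, 21.3 kcal/mol, and the fluoro member, 21.5 kcal/mol, about the same; the chloro member, 23.2 kcal/mol; the trifluoromethyl member, 24.3 kcal/mol. Across the four alkenes this comes to a range of 3.0 kcal/mol between the lowest and the highest value of the barrier in electronic energy above the separated molecules at ωB97M-V/def2-TZVP//B3LYP-D3(BJ)/def2-SVP in the gas phase in the series.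

Now the reaction energies. For the two members with a carbon atom on C3, the calculation yields a reaction energy for the cyanomethyl member of -52.5 kcal/mol in electronic energy between the separate, relaxed molecules of the two sides at ωB97M-V/def2-TZVP//B3LYP-D3(BJ)/def2-SVP in the gas phase and a reaction energy for the trifluoromethyl member of -51.2 kcal/mol in electronic energy between the separate, relaxed molecules of the two sides at ωB97M-V/def2-TZVP//B3LYP-D3(BJ)/def2-SVP in the gas phase. The two members with a halogen atom on C3 come out with a reaction energy for the chloro member of -51.7 kcal/mol in electronic energy between the separate, relaxed molecules of the two sides at ωB97M-V/def2-TZVP//B3LYP-D3(BJ)/def2-SVP in the gas phase and a reaction energy for the fluoro member of -54.7 kcal/mol in electronic energy between the separate, relaxed molecules of the two sides at ωB97M-V/def2-TZVP//B3LYP-D3(BJ)/def2-SVP in the gas phase. Does the reaction energy go along with the barrier here?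

Among the four members, in every pair that differs in both, the lower barrier in electronic energy above the separated molecules at ωB97M-V/def2-TZVP//B3LYP-D3(BJ)/def2-SVP in the gas phase goes with the lower reaction energy between the separate, relaxed molecules of the two sides; in two further pairs the barrier differs though the reaction energy does not.

Next come the two distances from O8 to the alkene carbons at the transition state. In the two members with a carbon atom on C3, C4-O8 at the transition state of the cyanomethyl member, 2.08 Å, and C3-O8, 2.09 Å, are about the same, and C4-O8 at the transition state of the trifluoromethyl member, 2.04 Å, and C3-O8, 2.05 Å, are about the same. In the two halogen members, C4-O8 at the transition state of the chloro member, 1.96 Å, is shorter than C3-O8, 2.27 Å, and C4-O8 at the transition state of the fluoro member, 2.05 Å, is shorter than C3-O8, 2.16 Å. Does the C4-O8 distance go along with the barrier?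

Among the four members, in three of the four pairs that differ in both, the lower barrier in electronic energy above the separated molecules at ωB97M-V/def2-TZVP//B3LYP-D3(BJ)/def2-SVP in the gas phase goes with the longer C4-O8 distance at the transition state, in the other one with the shorter; in one further pair the barrier differs though that distance does not.

And the C3-O8 distance, taken on its own, in the same four members?

Among the four members, in three of the five pairs that differ in both, the lower barrier in electronic energy above the separated molecules at ωB97M-V/def2-TZVP//B3LYP-D3(BJ)/def2-SVP in the gas phase goes with the longer C3-O8 distance at the transition state, in the other two with the shorter: the two do not go one way together.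

One question remains, on the progress of the bonds, and for it bond orders are Wiberg bond orders in the IAO basis, at B3LYP-D3(BJ)/def2-SVP. How far has each bond come at the saddle point? The transition state is early in all four members. On average the several forming and breaking bonds stand at 26% of their change in bond order at the transition state of the chloro member, and on average the several forming and breaking bonds stand at 29% of their change in bond order at the transition state of the trifluoromethyl member. How evenly do the bonds change? The halogen members have a synchronicity of 0.66 at the transition state of the chloro member and a synchronicity of 0.70 at the transition state of the fluoro member. The other pair has a synchronicity of 0.73 at the transition state of the cyanomethyl member and a synchronicity of 0.75 at the transition state of the trifluoromethyl member. Between the two new bonds at O8, C4-O8 is further along than C3-O8 at the transition state of the chloro member, and C4-O8 and C3-O8 are about equally far along at the transition state of the trifluoromethyl member. At O8 itself, at the transition state of the cyanomethyl member, O8-O1 is further along than O8-H8.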